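The groups on and next to the reacting atoms can be read off the step as drawn, `[H]/N=C/[CH:9]=[CH2:5].C=[CH:3][O:4]C>>[H]/N=C/[CH:9]([CH2:5][O:4]C)[CH:3]=C`. The class of this step gathers steps that start from two molecules, drawn from a public data set and recomputed alike, in each of which, as here, a carbon-carbon bond forms, a carbon-oxygen bond forms, a carbon-oxygen bond breaks and a carbon-carbon double bond becomes a single bond. Of a structure only the changing bonds, and which of them have an atom in common, decide on membership; 10 non-hydrogen atoms is the largest member's size. One molecule, `[H]/N=C/[CH:9]=[CH2:5]`, is the imine of acrolein: a terminal methylene carbon, C5, is doubly bonded to C9, and C9 carries the imine carbon, whose nitrogen bears a hydrogen. The other, `C=[CH:3][O:4]C`, is methyl vinyl ether: C3 is doubly bonded to a terminal methylene carbon and singly bonded to O4, and O4 carries the methyl group. C3 and C9 each bear one hydrogen, and C5 bears two. Of the two carbons C9 and C5, neither carries a heteroatom, and the imine nitrogen stands one atom away from C9. In this step C3-O4 breaks and C9-C5 drops to a single bond. At the saddle point the reacting atoms C3, O4, C5 and C9 form a ring of four atoms. New in the product, `[H]/N=C/[CH:9]([CH:3]=C)[CH2:5][O:4]C`, are the bonds C3-C9 and O4-C5: C9 now bears C3, C5, the imine carbon and one hydrogen, C5 now bears C9, O4 and two hydrogens, and C3, bearing C9 in place of O4, is the inner carbon of a vinyl group. The geometries come from B3LYP-D3(BJ)/def2-SVP; the barriers, electronic energies in the gas phase, count from the separated molecules. This step's barrier is 61.5 kcal/mol at M06-2X/def2-TZVP and 61.4 kcal/mol at ωB97M-V/def2-TZVP: it moves by -0.1 kcal/mol. The class's own record, 179 steps computed alike: a median move of -2.8 kcal/mol, eight of ten from -4.1 kcal/mol to -1.7 kcal/mol: this step lies over the upper end of that span. The barrier at ωB97M-V/def2-TZVP of a next step computed alike is estimated by its barrier at M06-2X/def2-TZVP with the class's median added, give or take 1.3 kcal/mol: the sum lay that near in eight of ten or more of the steps counted. With nothing added this step's barriers at M06-2X/def2-TZVP and at ωB97M-V/def2-TZVP lie 0.1 kcal/mol apart; with the median added the sum reads 58.7 kcal/mol and misses by 2.7 kcal/mol: outside the allowance; on this step the median added makes the miss larger, not smaller. This step is one of the 179 steps counted.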